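The bonds to make and to break carry their atom labels in the reaction as drawn: `C[C:5](=[O:4])[CH:3]=[C:9]=[O:10].CC(C)[C:2](C)=[O:8]>>CC(C)[C@@:2]1(C)[O:4][C:5](C)=[CH:3][C:9](=[O:10])[O:8]1`. As drawn, from left to right, this step is a [4+2] cycloaddition of an alpha-oxoketene with a carbonyl compound to a 1,3-dioxin-4-one. On the left stand two molecules. The alpha-oxoketene is a chain of four carbons: a methyl group on C5, which carries O4 as a carbonyl oxygen, then C3 with its one hydrogen, then C9, which is double-bonded to C3 and to O10. Its partner is a ketone: C2 is double-bonded to O8 and carries a methyl group and an isopropyl group. On the right stands one molecule, a six-membered ring of C2, O4, C5, C3, C9 and O8. O4-C2 forms, a new bond from the carbonyl oxygen of the ketene to the carbonyl carbon of the ketone. C9-O8 forms, a new bond from the ketone oxygen to the end carbon of the ketene. No atom leaves either molecule. C2-O8, O4-C5 and C3-C9 each drop to a single bond, and C5-C3 rises to a double bond. In the product C2 is a stereocentre, drawn with one configuration, and it carries O4 and O8 beside its methyl and isopropyl groups. C5 carries the methyl group, and C9 carries O10 as a carbonyl oxygen outside the ring. All energies are electronic energies in the gas phase; both levels are run on one set of geometries, from B3LYP-D3(BJ)/def2-SVP; each reaction energy is taken between the separate, relaxed molecules of the two sides. For this step the calculation gives a reaction energy of -24.5 kcal/mol at B3LYP/def2-SVP and of -31.8 kcal/mol at B3LYP-D3(BJ)/def2-SVP; that is a shift of -7.3 kcal/mol. Within the class, over 473 counted steps, the shift has a median of -6.1 kcal/mol, eight of ten from -7.6 kcal/mol to -4.3 kcal/mol; this step, one of those counted, lies inside that span. Given a further step of the class, take 6.1 kcal/mol off its reaction energy at B3LYP/def2-SVP to estimate the one at B3LYP-D3(BJ)/def2-SVP; 1.8 kcal/mol is the margin (how far that span reaches from its median); such a margin covers the move from one level to the other and says nothing of the error left at the second. On this step: -24.5 kcal/mol less 6.1 kcal/mol gives -30.6 kcal/mol; at B3LYP-D3(BJ)/def2-SVP the calculation gives -31.8 kcal/mol; the difference, 1.2 kcal/mol, is inside the margin.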